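`COC(=O)c1ccc(/[CH:2]=[CH:3]/[CH2:6][B:7](Cl)Cl)cc1`

B7-C2 has to be made and B7-C6 has to be broken in `COC(=O)c1ccc(/[CH:2]=[CH:3]/[CH2:6][B:7](Cl)Cl)cc1>>COC(=O)c1ccc([C@H:2]([CH:3]=[CH2:6])[B:7](Cl)Cl)cc1`. As drawn, from left to right, this step is a 1,3-borotropic shift of an allylboron compound.

Read the left side first. The boron atom B7 carries two chlorine atoms and is bonded to the methylene carbon C6. C6 is bonded to C3, and C3 is joined by a double bond to C2, drawn trans, with the benzene ring on C2 and the methyl ester group at the para position of that ring. The chain from C2 through C3 to C6 has three carbon atoms, and B7 stands on one end of it on the left and on the other end on the right. On the right side C2 bears boron, the ring, C3 and one hydrogen, so it is a stereocentre as drawn. C6 has become the terminal methylene end of a vinyl group. As drawn, C6-C3 rises to a double bond and C3-C2 drops to a single bond. The ring, the ester group and the two chlorine atoms keep all their drawn bonds.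

For the energies, barriers are counted from the minimum at the reactant end of the path; unless something else is named they are given in electronic energy, in the gas phase, at B3LYP-D3(BJ)/def2-SVP. For the bonds, by bond order is meant the Wiberg bond order in the IAO basis.

How far does B7 stand from C2 and from C6 at the opening of the stretch in which these bonds change? At 1% of the stretch of the path in which the bonds change the electronic energy at B3LYP-D3(BJ)/def2-SVP in the gas phase is 10.1 kcal/mol above the minimum at the reactant end of the path, with B7-C2 at 2.59 Å (bond order 0.10), B7-C6 at 1.58 Å (0.95).

Along the path the bonds change in one stage. Where on that path does the transition state lie? The transition state lies at 56% of the stretch of the path in which the bonds change.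

How far have the two bonds at B7 come by then, taken as a pair? The two forming and breaking bonds have made 56% of their change in bond order at the transition state, on average: by that measure (under 40% early, over 60% late) it is central; where it lies on the way, in per cent of the stretch, is another measure.

How high is the transition state? The climb to it comes out as a 26.1 kcal/mol barrier in electronic energy above the minimum at the reactant end of the path at B3LYP-D3(BJ)/def2-SVP in the gas phase. Beside it stands a 22.4 kcal/mol barrier in electronic energy above the minimum at the reactant end of the path at ωB97M-V/def2-TZVP//B3LYP-D3(BJ)/def2-SVP in the gas phase.

Where do B7, C2 and C6 stand beyond the transition state, further along the stretch? At 74% of the stretch of the path in which the bonds change the electronic energy at B3LYP-D3(BJ)/def2-SVP in the gas phase is 22.0 kcal/mol above the minimum at the reactant end of the path, with B7-C2 at 1.62 Å (bond order 0.82), B7-C6 at 2.22 Å (0.27). At 74% of that stretch the path is not yet at its end: the energy there lies 15.8 kcal/mol above the minimum at the product end of the path. The step as a whole carries a reaction energy in electronic energy between the minima at the two ends of the path at B3LYP-D3(BJ)/def2-SVP in the gas phase that comes to 6.2 kcal/mol.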